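`[CH:8]#[N+:7][S-:2].CC(C)C(=O)[CH:4]=[CH2:5]`

Notes to self, for later. Bonds to make: C8-C4 and S2-C5. Two bonds form in this step, and each joins an end of one partner to an end of the other. Also changing as drawn: C4-C5 drops to a single bond, and C8-N7 drops to a double bond.

Here is the reaction as drawn, with labels on the reacting atoms: `[CH:8]#[N+:7][S-:2].CC(C)C(=O)[CH:4]=[CH2:5]>>CC(C)C(=O)[C@@H:4]1[CH:8]=[N:7][S:2][CH2:5]1`.

Read the left side with care. One partner is a chain of three heavy atoms, C8, N7 and S2, with a plus drawn on N7 and a minus drawn on S2. C8 carries one hydrogen, and C8-N7 is drawn as a triple bond. The other partner has the double bond C4-C5, with C5 as a methylene end. C4 carries one hydrogen and the carbonyl group, whose carbon in turn bears an isopropyl group.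

On the right side, C8 is bonded to C4 and S2 is bonded to C5, with N7 still between C8 and S2. The carbonyl group on C4 stays as drawn on both sides. The product as drawn holds a five-membered ring. Walking round it gives C4, C8, N7, S2, C5 and back to C4, and the double bond of that ring is C8-N7.

As drawn, from left to right, this step is a 1,3-dipolar cycloaddition of a nitrile sulfide to an alkene.

Conventions for the rest of these notes. What follows is electronic energy at B3LYP-D3(BJ)/def2-SVP in the gas phase wherever nothing else is named, with each barrier counted from the complex of the two partners. Bond orders are Wiberg bond orders in the IAO basis and charges are IAO charges.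

The bonds to look at are C8-C4 and S2-C5. 3% into the stretch of the path in which the bonds change, the electronic energy at B3LYP-D3(BJ)/def2-SVP in the gas phase stands at 3.1 kcal/mol above the complex of the two partners; C8-C4 is 2.76 Å long (bond order 0.04), S2-C5 is 2.96 Å long (0.09).

Where does the transition state lie? The transition state lies at 37% of the stretch of the path in which the bonds change.

What lengths do C8-C4 and S2-C5 have at that point? 37% into the stretch of the path in which the bonds change, the electronic energy at B3LYP-D3(BJ)/def2-SVP in the gas phase stands at 7.9 kcal/mol above the complex of the two partners; C8-C4 is 2.27 Å long (bond order 0.25), S2-C5 is 2.69 Å long (0.29). Judged by how far the bond changes have come, the transition state is early.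

How high is the barrier? The calculation has a barrier in electronic energy above the complex of the two partners at B3LYP-D3(BJ)/def2-SVP in the gas phase that comes to 7.9 kcal/mol. Right beside it stands a barrier in electronic energy above the complex of the two partners at ωB97M-V/def2-TZVP//B3LYP-D3(BJ)/def2-SVP in the gas phase that comes to 10.3 kcal/mol.

Along the path the bonds change in one stage.

Now back to C8-C4 and S2-C5, on the product side of the stretch. 99% into the stretch of the path in which the bonds change, the electronic energy at B3LYP-D3(BJ)/def2-SVP in the gas phase stands at 28.2 kcal/mol below the complex of the two partners; C8-C4 is 1.54 Å long (bond order 0.94), S2-C5 is 2.08 Å long (0.89). At 99% of that stretch the path is not yet at its end: the energy there lies 8.2 kcal/mol above the minimum at the product end of the path. The step comes with a -36.4 kcal/mol reaction energy in electronic energy between the minima at the two ends of the path at B3LYP-D3(BJ)/def2-SVP in the gas phase. On the same geometries the more reliable ωB97M-V/def2-TZVP gives this step a reaction energy of -44.9 kcal/mol.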